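The question is what barrier the step below has in two calculations on one set of geometries, where it stands among the steps of its class, and what allowance that gives for a next step. As drawn, `C/[N:6]=[CH:5]/[C:8](C)=[CH:4]\[O:9][SiH:3](C)C>>C[N:6](/[CH:5]=[C:8](/C)[CH:4]=[O:9])[SiH:3](C)C` has a silyl group on O9, with Si3 bearing one hydrogen and two methyl groups, and a methyl group on N6, the atom that receives the silicon. The step drawn here, read from left to right, is a 1,5-shift of a silyl group from oxygen to nitrogen. O9 sits on C4, which bears one hydrogen and is double-bonded to C8; C8 carries a methyl group and is joined to C5, which bears one hydrogen and is double-bonded to N6. At the two ends of the chain, N6-Si3 forms and O9-Si3 breaks. Along the chain, C4-O9 rises to a double bond, C8-C4 drops to a single bond, C5-C8 rises to a double bond and N6-C5 drops to a single bond. The product `C/[C:8]([CH:4]=[O:9])=[CH:5]/[N:6](C)[SiH:3](C)C` is an aldehyde at C4, and N6 now bears Si3, its methyl group and C5. Barriers from the reactant at its lowest located minimum, in electronic energy, in the gas phase, on geometries optimised at B3LYP-D3(BJ)/def2-SVP. The barrier of this step: 4.8 kcal/mol at B3LYP-D3(BJ)/def2-SVP; 8.0 kcal/mol at B3LYP-D3(BJ)/def2-TZVP; the move, +3.2 kcal/mol. The 64 steps of its class computed alike show +1.1 kcal/mol in the median for that change, eight of ten between +0.7 kcal/mol and +3.0 kcal/mol: this step lies over the upper end of that span. The class moves by +1.1 kcal/mol in the median, by less than its allowance; on a single step the median may help or not; the barrier at B3LYP-D3(BJ)/def2-TZVP of a next step computed alike is estimated by its barrier at B3LYP-D3(BJ)/def2-SVP with the class's median added, give or take 1.9 kcal/mol: eight of ten or more of the counted steps lay inside. This step's own two misses: 3.2 kcal/mol with nothing added, 2.1 kcal/mol with the median added (5.9 kcal/mol against 8.0 kcal/mol); the second is outside the allowance. The 64 steps counted include this step.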